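Which of the two new carbon-carbon bonds has come further at the saddle point of this step?

I start from the drawing: `O=[C:5]=[C:6](Cl)Cl.CC[C:8]#[C:3]COC>>CC[C:8]1=[C:3](COC)[C:5](=O)[C:6]1(Cl)Cl`.

As drawn, from left to right, this step is a [2+2] cycloaddition of a ketene with an alkyne to a cyclobutenone.

Partner A is `O=[C:5]=[C:6](Cl)Cl`, which bears C5 and C6, and partner B is `CC[C:8]#[C:3]COC`, which bears C3 and C8.

I read the atoms one at a time. C5 carries the oxygen. C6 carries two chlorines. C3 carries the methoxymethyl group. C8 carries the ethyl group. Two bonds form: C6-C8 and C5-C3. C6-C5 drops to a single bond. C3-C8 is triple in partner B and double in the product. The product holds a ring of four carbons. That settles the bookkeeping. Three questions stay open. Do the two new bonds grow at one pace? Which partner gives electrons? What does the bending of each partner cost?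

I take the geometry now. I also need a measure of progress, and I fix it here: the charges are IAO charges and the bond orders are of Wiberg's kind, in the IAO basis, at B3LYP-D3(BJ)/def2-SVP. The optimised structure has C6-C8 at 2.86 Å and C5-C3 at 1.81 Å at the transition state. In the product ring I find C6-C8 at 1.52 Å at the product end of the path and C5-C3 at 1.49 Å. My opening question has its answer. At the transition state, C6-C8 is less advanced than C5-C3. I check this against the bond orders. The bond order of C5-C3 at the transition state, 0.47, is larger than that of C6-C8, 0.08. Now I put both bonds on a scale. C5-C3 has covered 45% of the way to its product bond order at the transition state, and C6-C8 has covered 8% of the way to its product bond order. The two forming bonds have made 27% of their change in bond order on average, and the saddle point is early. The two old multiple bonds stand at C6-C5 with a bond order of 1.47 at the transition state and C3-C8 with a bond order of 2.30. The motion across the saddle is next. The calculation finds a single imaginary frequency of 173i cm-1, and of the stretching of the two forming bonds in the imaginary mode, C5-C3 makes up 94%.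

Now I turn to the cost of bending. What follows is electronic energy at ωB97M-V/def2-TZVP on geometries from B3LYP-D3(BJ)/def2-SVP in the gas phase, with each barrier counted from the separated molecules, wherever nothing else is named. For the two shapes, the electronic distortion energy of partner A at B3LYP-D3(BJ)/def2-SVP in the gas phase, 23.5 kcal/mol, is larger than that of partner B, 4.8 kcal/mol. The partners meet with an electronic interaction energy of -23.8 kcal/mol between the two distorted partners at the transition state at B3LYP-D3(BJ)/def2-SVP in the gas phase.

I settle the electrons next. In the orbitals, the gap from the HOMO of partner B to the LUMO of partner A at B3LYP-D3(BJ)/def2-SVP, 4.4 eV, is smaller than the gap from the HOMO of partner A to the LUMO of partner B at B3LYP-D3(BJ)/def2-SVP, 7.4 eV. On the charges, partner B has given up 0.33 e of charge at the transition state.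

How high is the climb? The calculation gives a 10.0 kcal/mol barrier above the separated molecules, in electronic energy at ωB97M-V/def2-TZVP//B3LYP-D3(BJ)/def2-SVP in the gas phase.

Where does the step end? The computed end point is a reaction energy of -59.4 kcal/mol between the separate, relaxed molecules of the two sides, in electronic energy at ωB97M-V/def2-TZVP//B3LYP-D3(BJ)/def2-SVP in the gas phase.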